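Given the reaction `COC(OC)[C:3]1=[C:5](c2ccccc2)[O:6][C:9](=[O:1])[C:8]1=[O:4]>>COC(OC)[C:3]([C:5](c1ccccc1)=[O:6])=[C:8]=[O:4].[C-:9]#[O+:1]`, what has to happen to O6-C9, C9-C8 and the bonds next to them?

The step drawn here, read from left to right, is a loss of carbon monoxide from a furan-2,3-dione to an alpha-oxoketene.

O6-C9 and C9-C8 are the two bonds that break, and both of them belong to C9. No bond forms between atoms that are unbonded in the reactant, and no hydrogen changes its place. One molecule gives two.

The reactant is a neutral molecule with a ring of five atoms, running C3, C5, O6, C9, C8, with C8 bonded back to C3. C3 and C5 share the carbon-carbon double bond of this ring. C5 bears a phenyl group. C3 bears a dimethoxymethyl group, a carbon with two methoxy groups and one hydrogen. C9 and C8 are neighbouring carbonyl carbons: C9, bonded to the ring oxygen O6, carries O1, and C8 carries O4. The phenyl ring and the methoxy groups carry no labels, and none of their bonds changes.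

With O6-C9 and C9-C8 lost, the ring is open, and C9 and O1 stand apart as carbon monoxide. There C9-O1 rises to a triple bond, with a formal negative charge on C9 and a formal positive charge on O1. In the open-chain product, O6-C5 rises to a double bond, so C5 is a ketone carbon bearing the phenyl group. C3-C5 drops to a single bond. C8-C3 rises to a double bond. O4 stands on C8 by a double bond in both drawings, so C8 is the central carbon of the ketene, doubly bonded to C3 on one side and to O4 on the other.

Both barriers count from the reactant at its lowest located minimum, at B3LYP-D3(BJ)/def2-SVP in the gas phase, with geometries and harmonic frequencies of that level; in this class one molecule passes through the saddle point.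

Zero-point energy is what a molecule's vibrations keep at absolute zero; a barrier takes in its change from starting point to saddle point.

This reaction's barrier: 33.3 kcal/mol in electronic energy, 30.6 kcal/mol with zero-point energy; the correction is -2.7 kcal/mol.

Over 313 counted reactions of the class: a median of -2.8 kcal/mol, -3.0 kcal/mol to -2.5 kcal/mol for four in five.

Among these reactions a correction of -2.8 kcal/mol brought the electronic barrier to the one with zero-point energy, within a margin of 0.3 kcal/mol, in at least four cases in five.

Here: 33.3 kcal/mol less 2.8 kcal/mol leaves 30.5 kcal/mol, against 30.6 kcal/mol computed: 0.1 kcal/mol apart, inside the margin.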